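What bonds change in the step `C[Si](C)(C)C[C:3]([C:5](C)=[CH2:7])=[N+:4]=[N-:6]>>C[Si](C)(C)C[C:3]1=[C:5](C)[CH2:7][N:6]=[N:4]1`, how far has the new bond come at the transition state, and how high is the barrier?

C3 carries the trimethylsilylmethyl group and is bonded to C5 and to N4. C5 carries a methyl group and is double-bonded to the methylene carbon C7. N4 links C3 to the terminal nitrogen N6.

As drawn, from left to right, this step is a 1,5-electrocyclisation of a vinyldiazo compound to a 3H-pyrazole.

One bond forms, C7-N6, and no bond breaks, so the open chain closes to a five-membered ring. In the drawing, C5-C3 rises to a double bond, while C7-C5 and C3-N4 each drop to a single bond.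

The forecaster reasoned that the cost of the closure lay mainly in bending the chain until C7 reaches N6 and in the lost conjugation between the diazo unit and the alkene. The methyl group on C5 and the silylmethyl group on C3 should change that cost only slightly. The forecaster concluded that a closure with no bond breaking should keep the barrier down. It expected the new bond at the transition state to be only beginning to form, with C7 and N6 outside bonding distance yet inside van der Waals contact.

The optimised saddle point has C7-N6 at 2.24 Å at the transition state, set against C7-N6 at 1.47 Å at the product end of the path. The blind forecast of 2.15 Å for C7-N6 at the transition state is 0.09 Å shorter than the calculated value and counts as a hit.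

How far has the bonding changed at this point? The bond orders are of Wiberg's kind, in the IAO basis and the charges are IAO charges, at B3LYP-D3(BJ)/def2-SVP. The forming bond shows a C7-N6 bond order of 0.42 at the transition state, and C7-N6 stands at 37% of its change in bond order. Along the chain stand a C5-C3 bond order of 1.36, a C7-C5 bond order of 1.44 and a C3-N4 bond order of 1.23. The transition state is early, and the path runs in one stage.

Now for the height of the step. Barriers are counted from the minimum at the reactant end of the path; unless something else is named they are given in free energy (harmonic, 1 atm), in the gas phase, at ωB97M-V/def2-TZVP//B3LYP-D3(BJ)/def2-SVP. The climb to the saddle point comes out as a barrier of 22.3 kcal/mol in free energy (harmonic, 1 atm) above the minimum at the reactant end of the path at ωB97M-V/def2-TZVP//B3LYP-D3(BJ)/def2-SVP in the gas phase. The blind forecast of 18.0 kcal/mol for the barrier in free energy (harmonic, 1 atm) above the minimum at the reactant end of the path at ωB97M-V/def2-TZVP//B3LYP-D3(BJ)/def2-SVP in the gas phase lies 4.3 kcal/mol under the calculated value.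

The closed ring stands at the end of the path with a reaction energy in free energy (harmonic, 1 atm) between the minima at the two ends of the path at ωB97M-V/def2-TZVP//B3LYP-D3(BJ)/def2-SVP in the gas phase that comes to -18.8 kcal/mol.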